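`FC(F)[CH2:5][OH:4].Fc1cc(F)cc([N:7]=[CH2:1])c1>>FC(F)[CH:5]=[O:4].Fc1cc(F)cc([NH:7][CH3:1])c1`

`FC(F)[CH2:5][OH:4].Clc1cccc([N:7]=[CH2:1])c1>>FC(F)[CH:5]=[O:4].Clc1cccc([NH:7][CH3:1])c1`

As drawn, from left to right, either reaction is an uncatalysed transfer of two hydrogens from an alcohol to an imine.

The alcohol is the same in the 3,5-difluorophenyl member and the 3-chlorophenyl member: `[OH:4][CH2:5]C(F)F`, in which O4 carries H4, and C5 carries O4, H5 and a difluoromethyl group. The second reactant in each is an imine with a methylene end, C1, double-bonded to N7, and N7 carries an aromatic ring: `[CH2:1]=[N:7]c1cc(F)cc(F)c1` in the 3,5-difluorophenyl member, `[CH2:1]=[N:7]c1cccc(Cl)c1` in the 3-chlorophenyl member. The bond changes are identical in both reactions. H5-C1 and H4-N7 form, H5-C5 and O4-H4 break, C5-O4 rises to a double bond, and C1-N7 drops to a single bond. H5 thus passes from carbon to carbon and H4 from oxygen to nitrogen. The one group that is changed is the aromatic ring on N7, a reacting atom that takes up H4. In the 3,5-difluorophenyl group, a fluorine stands on each of the two ring carbons meta to N7. In the 3-chlorophenyl group, a single chlorine stands on one such carbon. These halogens lie further off from the reacting atoms, with more than three bonds between each halogen and N7. Both reactions give the aldehyde `[O:4]=[CH:5]C(F)F`, with C5-O4 as its carbonyl bond. The second product is a secondary amine, `[CH3:1][NH:7]c1cc(F)cc(F)c1` in the 3,5-difluorophenyl member and `[CH3:1][NH:7]c1cccc(Cl)c1` in the 3-chlorophenyl member, in which C1 and H5 belong to a methyl group on N7.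

A barrier means, for both members, the height above the separated molecules; both media use one set of geometries, optimised in the gas phase; no lower barrier is named where the two lie within 1.0 kcal/mol; electronic energy and the level B3LYP-D3(BJ)/def2-SVP apply to every barrier here. For the 3,5-difluorophenyl member the barrier in the gas phase is 16.0 kcal/mol, for the 3-chlorophenyl member it is 18.3 kcal/mol: the 3,5-difluorophenyl member has the lower barrier, by 2.3 kcal/mol. The barriers in a conductor-like polarizable continuum model of toluene are 17.0 kcal/mol for the 3,5-difluorophenyl member and 18.9 kcal/mol for the 3-chlorophenyl member: the two lie 1.9 kcal/mol apart, and the 3,5-difluorophenyl member has the lower barrier. The barriers move by +1.0 kcal/mol for the 3,5-difluorophenyl member and by +0.6 kcal/mol for the 3-chlorophenyl member between the gas phase and the conductor-like model of toluene; the 3-chlorophenyl member's barrier less the 3,5-difluorophenyl member's makes a gap of +2.3 kcal/mol before the change and of +1.9 kcal/mol after, a move of 0.4 kcal/mol. With 192 pairs of 189 reactions of this class counted, a barrier's move has a median size of 0.8 kcal/mol, a gap's move one of 0.2 kcal/mol, and eight of ten gaps move by no more than 0.4 kcal/mol; taken over the 103 pairs whose gap is called in the gas phase: the same order in the conductor-like model of toluene in 88, the other order in none, too close to call in 15; this pair is among those counted. If a further pair of this class is in question, carry the gap over from the gas phase to the conductor-like model of toluene unchanged and allow 0.4 kcal/mol, which covers eight cases of ten; a barrier by itself moves by 0.8 kcal/mol in the median, at least twice as far as a gap (0.2 kcal/mol); how true the continuum model is lies outside these numbers. This pair's gap moves by 0.4 kcal/mol, within the allowance of 0.4 kcal/mol; the order of the two holds, with the 3,5-difluorophenyl member the lower in the gas phase as in the conductor-like model of toluene.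

How often such an estimate holds was counted on some computed cases of the class; for further cases it may hold less often.

On the same geometries the more reliable ωB97M-V/def2-TZVP gives gas-phase barriers of 28.2 kcal/mol for the 3,5-difluorophenyl member and 29.7 kcal/mol for the 3-chlorophenyl member.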